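Two molecules meet here, `C1C[C:8]([CH:7]=[CH2:4])=[CH:3]C1` and `C[C:2]#[C:6]C#N`. In the first, a five-membered ring holds the double bond between C8 and C3. C3 is a ring carbon with one hydrogen, bonded to a ring methylene group. C8 is bonded to a second ring methylene group and to C7, the inner carbon of a vinyl group whose bare methylene end is C4. The four carbons C3, C8, C7 and C4 make up the diene. In the second molecule a triple bond joins C2 and C6: a methyl group sits on C2 and a cyano group on C6.

Which end of the diene pairs with which end of the alkyne? Each diene end can take either alkyne carbon, and this opens two paths. Path 2 joins C4 to C6 and C3 to C2: `C1C[C:8]([CH:7]=[CH2:4])=[CH:3]C1.C[C:2]#[C:6]C#N>>C[C:2]1=[C:6](C#N)[CH2:4][CH:7]=[C:8]2CCC[C@H:3]21`. Path 1 joins C4 to C2 and C3 to C6: `C1C[C:8]([CH:7]=[CH2:4])=[CH:3]C1.C[C:2]#[C:6]C#N>>C[C:2]1=[C:6](C#N)[C@H:3]2CCC[C:8]2=[CH:7][CH2:4]1`. On either path two bonds form, and a new six-membered ring closes onto the five-membered one. In both products C4-C7 and C8-C3 drop to a single bond, and C7-C8 rises to a double bond. The triple bond between C2 and C6 becomes a double bond. The two products differ in what stands next to C3: the methyl-bearing C2 on path 2, the cyano-bearing C6 on path 1.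

Which pairing should come with the lower barrier? The forecaster reasoned that the cyano group would put the larger lobe of the alkyne's empty orbital on C2. It thought that the alkyl arms of the diene would push the largest filled-orbital lobe toward C3 and toward C4 at once. The forecaster judged that the cyano-bearing carbon would still bond to the ring end of the diene. That would pair C3 with C6 and C4 with C2. The forecaster argued that the slim cyano group should cost little on the carbon coming to C3, while the methyl group on C2 would meet the ring on path 2. The bare methylene end C4 should take the methyl-bearing C2 with ease. The forecaster expected that path 1 would have the lower barrier.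

What follows is electronic energy at ωB97M-V/def2-TZVP on geometries from B3LYP-D3(BJ)/def2-SVP in the gas phase, with each barrier counted from the separated molecules, wherever nothing else is named. On the two barriers: the blind forecast that path 1 would have the lower barrier does not hold: the barrier in electronic energy above the separated molecules at ωB97M-V/def2-TZVP//B3LYP-D3(BJ)/def2-SVP in the gas phase on path 1, 21.9 kcal/mol, and that on path 2, 21.8 kcal/mol, are about the same.

What do the two transition states look like? On each path the reacting atoms form a ring of six atoms. How far have the new bonds come in each? By bond order is meant the Wiberg bond order in the IAO basis, at B3LYP-D3(BJ)/def2-SVP. The saddle point of path 2 shows 2.35 Å for C4-C6 and 2.28 Å for C3-C2 at the transition state of path 2. C4-C6 has made 25% of its change in bond order, and C3-C2 has made 30% of its change in bond order.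

Turning to path 1, the saddle point shows 2.08 Å for C4-C2 and 2.59 Å for C3-C6 at the transition state of path 1. C4-C2 has made 40% of its change in bond order, and C3-C6 has made 19% of its change in bond order. Within this path, C4-C2 is further along than C3-C6 at the transition state of path 1.

Where do the two saddle points sit along their paths? The transition state is early in both paths.

How far apart do the two barriers stand? The barrier in electronic energy above the separated molecules at ωB97M-V/def2-TZVP//B3LYP-D3(BJ)/def2-SVP in the gas phase of path 2 and that of path 1 lie 0.1 kcal/mol apart, which counts as about the same. Path 2 and path 1 lie too close to name a winner.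

The two products are isomers, and the same question goes to them. The reaction energy in electronic energy between the separate, relaxed molecules of the two sides at ωB97M-V/def2-TZVP//B3LYP-D3(BJ)/def2-SVP in the gas phase on path 1, -62.2 kcal/mol, and that on path 2, -61.8 kcal/mol, are about the same.

The same two saddle points also carry an energy from the method that produced their geometries. The barrier in electronic energy above the separated molecules at B3LYP-D3(BJ)/def2-SVP in the gas phase on path 2, 16.6 kcal/mol, is higher than that on path 1, 14.7 kcal/mol.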